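How far does the barrier of this step depend on the level of theory?

Let us begin with the drawing, since everything else hangs on it: `C[N+:5](=[CH2:6])[N-:4]C(=O)c1ccccc1.FC(F)[C:8]#[CH:2]>>C[N:5]1[CH2:6][CH:2]=[C:8](C(F)F)[N:4]1C(=O)c1ccccc1`. On the left, the methylene carbon C6 sits on N5, which also carries a methyl group and the formal positive charge. Next to N5 stands N4, with the formal negative charge and the benzoyl group. In the alkyne, C2 is the terminal carbon with its hydrogen, and C8 bears the difluoromethyl group.

The step drawn here, read from left to right, is a 1,3-dipolar cycloaddition of an azomethine imine to an alkyne.

Now read the bonds off the two sides. Two bonds form, C6-C2 and N4-C8. The bond C6-N5 drops to a single bond, and C2-C8, drawn triple on the left, drops to a double bond. The product is a five-membered ring that holds both nitrogens side by side.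

Next, the calculation behind your question. The saddle point and the minima on both sides were optimised at B3LYP-D3(BJ)/def2-SVP. The other two levels, ωB97M-V/def2-TZVP and ωB97X-D/def2-TZVP, are single points on those geometries: each takes the structures as they stand and works out their energy anew. In a level's name, the part in front of the double slash is the single-point level, and the part behind it is the level of the geometry.

That leaves three questions. How high is the barrier at the geometry's own level? What do the two single-point levels give? And how far does each stand from the first number?

Before any number, the setting, unless another is named: electronic energy, B3LYP-D3(BJ)/def2-SVP, the gas phase, with a barrier measured from the separated molecules. The step starts with a 4.1 kcal/mol barrier at B3LYP-D3(BJ)/def2-SVP in the gas phase, in electronic energy, above the separated molecules. The first single point gives a 9.9 kcal/mol barrier at ωB97M-V/def2-TZVP//B3LYP-D3(BJ)/def2-SVP in the gas phase, in electronic energy, above the separated molecules. The second one comes to an 11.3 kcal/mol barrier at ωB97X-D/def2-TZVP//B3LYP-D3(BJ)/def2-SVP in the gas phase, in electronic energy, above the separated molecules.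

Now the two ends of the path, in the same order of levels. The geometry's own level has a reaction energy of -65.5 kcal/mol at B3LYP-D3(BJ)/def2-SVP in the gas phase, in electronic energy, between the separate, relaxed molecules of the two sides. Next stands a reaction energy of -63.7 kcal/mol at ωB97M-V/def2-TZVP//B3LYP-D3(BJ)/def2-SVP in the gas phase, in electronic energy, between the separate, relaxed molecules of the two sides. The last entry is a reaction energy of -63.3 kcal/mol at ωB97X-D/def2-TZVP//B3LYP-D3(BJ)/def2-SVP in the gas phase, in electronic energy, between the separate, relaxed molecules of the two sides.

Back to the barrier, then, and to your question of how far apart the levels stand. Set against B3LYP-D3(BJ)/def2-SVP, ωB97M-V/def2-TZVP//B3LYP-D3(BJ)/def2-SVP raises the barrier, counted from the separated molecules, by 5.8 kcal/mol; both barriers are in electronic energy in the gas phase. For the remaining level, set against B3LYP-D3(BJ)/def2-SVP, ωB97X-D/def2-TZVP//B3LYP-D3(BJ)/def2-SVP raises the barrier, counted from the separated molecules, by 7.2 kcal/mol; both barriers are in electronic energy in the gas phase.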